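What does the drawing alone tell us? In `C=C/[CH:3]=[N+:1](\C)[CH2-:4]` the nitrogen N1 carries a methyl group and stands between two carbons. C3 bears a vinyl group and one hydrogen, while C4 is a bare methylene end. In `c1cncc([C:2]#[CH:7])c1` the carbon C2 carries the pyridine ring, and its triple-bond neighbour C7 carries only a hydrogen. So each molecule offers one substituted and one unsubstituted reacting carbon, and that allows two pairings.

Which bonds must form in each pairing? The substituted carbon at substituted carbon path is drawn as `C=C/[CH:3]=[N+:1](\C)[CH2-:4].c1cncc([C:2]#[CH:7])c1>>C=C[C@H:3]1[N:1](C)[CH2:4][CH:7]=[C:2]1c1cccnc1`: C3-C2 and C4-C7 form. The substituted carbon at unsubstituted carbon path is drawn as `C=C/[CH:3]=[N+:1](\C)[CH2-:4].c1cncc([C:2]#[CH:7])c1>>C=C[C@@H:3]1[N:1](C)[CH2:4][C:2](c2cccnc2)=[CH:7]1`: C3-C7 and C4-C2 form. Either way a ring of five atoms closes, with N1 in it and the vinyl group on C3. On both paths C3-N1 drops to a single bond, and a double bond remains between C2 and C7.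

Which pairing should be favoured, judging from the structures alone? The forecaster reasoned that C3 and C4 would differ only weakly in electronic character. It argued that the substituted carbon at substituted carbon path would force two substituted carbons together. It thought that the other path would join each substituted carbon to a bare one, with the substituents separated across the ring. The forecaster judged that this relief would decide the matter. The forecaster expected that the substituted carbon at unsubstituted carbon path would have the lower barrier, and that a definite margin would separate the two.

The level is ωB97M-V/def2-TZVP//B3LYP-D3(BJ)/def2-SVP in the gas phase, the energies are given in electronic energy and a barrier is counted from the separated molecules, unless something else is named. The blind forecast that the substituted carbon at unsubstituted carbon path would have the lower barrier does not hold: the barrier in electronic energy above the separated molecules at ωB97M-V/def2-TZVP//B3LYP-D3(BJ)/def2-SVP in the gas phase on the substituted carbon at unsubstituted carbon path, -0.8 kcal/mol, is higher than that on the substituted carbon at substituted carbon path, -1.9 kcal/mol. On the size of the separation, the blind forecast of 2.0 kcal/mol for the gap by which the substituted carbon at unsubstituted carbon path would lie below the other, both barriers taken in electronic energy above the separated molecules at ωB97M-V/def2-TZVP//B3LYP-D3(BJ)/def2-SVP in the gas phase, came out 3.1 kcal/mol too large.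

Stated for the two paths alone, the substituted carbon at substituted carbon path is favoured over the substituted carbon at unsubstituted carbon path, of the paths computed. As a separation between the two saddle points, the barrier in electronic energy above the separated molecules at ωB97M-V/def2-TZVP//B3LYP-D3(BJ)/def2-SVP in the gas phase of the substituted carbon at unsubstituted carbon path lies 1.1 kcal/mol above that of the substituted carbon at substituted carbon path.

Where do the atoms stand at those saddle points? At each transition state the reacting atoms form a ring of five atoms, and what has to be known is the length of each forming bond. C3-C2 at the transition state of the substituted carbon at substituted carbon path, 2.84 Å, is longer than C4-C7, 2.41 Å. The rival saddle point has its own pair: C4-C2 at the transition state of the substituted carbon at unsubstituted carbon path, 2.50 Å, is longer than C3-C7, 2.33 Å.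

Lengths alone leave open how far each path has come and how the charge is spread. For those questions, charges are IAO charges and bond orders are Wiberg bond orders in the IAO basis, at B3LYP-D3(BJ)/def2-SVP. How far along the path do the saddle points stand? The transition state is early in both paths.

Do the charges separate the paths? At C3, the charge on C3 at the transition state of the substituted carbon at substituted carbon path, -0.12 e, and that at the transition state of the substituted carbon at unsubstituted carbon path, -0.11 e, are about the same. At C4 the two structures carry a charge of -0.27 e on C4 at the transition state of the substituted carbon at substituted carbon path and a charge of -0.25 e on C4 at the transition state of the substituted carbon at unsubstituted carbon path.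

What of the products? The reaction energy in electronic energy between the separate, relaxed molecules of the two sides at ωB97M-V/def2-TZVP//B3LYP-D3(BJ)/def2-SVP in the gas phase on the substituted carbon at substituted carbon path, -83.6 kcal/mol, and that on the substituted carbon at unsubstituted carbon path, -83.9 kcal/mol, are about the same.

One last question concerns the same two saddle points: the barrier in electronic energy above the separated molecules at B3LYP-D3(BJ)/def2-SVP in the gas phase on the substituted carbon at unsubstituted carbon path, -2.9 kcal/mol, is higher than that on the substituted carbon at substituted carbon path, -5.9 kcal/mol.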